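Take the left side of `C=C/[CH:8]=[C:3](CC#N)\[CH:4]=[CH:6]/[CH3:5]>>C=C[CH2:8]/[C:3](CC#N)=[CH:4]\[CH:6]=[CH2:5]`. C5 is a methyl carbon at the end of a chain; it carries H5 and is joined to C6. At the other end of the reacting stretch stands C8, which bears a vinyl group. C3, next to C8, bears a cyanomethyl group, and C4 sits between C3 and C6.

The right side shows what must change. The new bond H5-C8 forms, and H5-C5 breaks. C5-C6 rises to a double bond, C4-C3 rises to a double bond, C6-C4 drops to a single bond, and C3-C8 drops to a single bond.

As drawn, from left to right, this step is a [1,5]-sigmatropic hydrogen shift.

How high is the climb to the saddle point of this step? That question opens two others: which kind of energy is meant, and from which starting point is the climb counted?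

The setting, unless another is named: electronic energy, ωB97M-V/def2-TZVP//B3LYP-D3(BJ)/def2-SVP, the gas phase, with a barrier measured from the reactant at its lowest located minimum. The calculation gives this step a 42.5 kcal/mol barrier above the reactant at its lowest located minimum, in electronic energy at ωB97M-V/def2-TZVP//B3LYP-D3(BJ)/def2-SVP in the gas phase.

The next kind of energy brings in the vibrations. Zero-point energy is the vibrational energy that a molecule keeps even at absolute zero. With that term, the step carries a 39.5 kcal/mol barrier above the reactant at its lowest located minimum, in electronic energy with zero-point energy at ωB97M-V/def2-TZVP//B3LYP-D3(BJ)/def2-SVP in the gas phase.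

Where does the saddle point stand in enthalpy? The step has a 38.8 kcal/mol barrier above the reactant at its lowest located minimum, in enthalpy at ωB97M-V/def2-TZVP//B3LYP-D3(BJ)/def2-SVP in the gas phase.

Free energy comes in several forms, and the harmonic treatment is the place to begin. Here the step carries a 40.2 kcal/mol barrier above the reactant at its lowest located minimum, in free energy (harmonic, 1 atm) at ωB97M-V/def2-TZVP//B3LYP-D3(BJ)/def2-SVP in the gas phase.

What do the low modes do to that figure? Their treatment brings a 40.2 kcal/mol barrier above the reactant at its lowest located minimum, in free energy (low modes after Grimme, 1 atm) at ωB97M-V/def2-TZVP//B3LYP-D3(BJ)/def2-SVP in the gas phase.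

The standard state is the remaining choice among the kinds of energy. A change of standard state gives a 40.2 kcal/mol barrier above the reactant at its lowest located minimum, in free energy (low modes after Grimme, 1 M) at ωB97M-V/def2-TZVP//B3LYP-D3(BJ)/def2-SVP in the gas phase. The harmonic form at that same standard state has a 40.2 kcal/mol barrier above the reactant at its lowest located minimum, in free energy (harmonic, 1 M) at ωB97M-V/def2-TZVP//B3LYP-D3(BJ)/def2-SVP in the gas phase.

From where else can the count begin? Every figure so far starts at the reactant in its lowest minimum. The path itself has a minimum at its reactant end, and this is a starting point of its own. Counted from there, the step has a 38.5 kcal/mol barrier above the minimum at the reactant end of the path, in electronic energy at ωB97M-V/def2-TZVP//B3LYP-D3(BJ)/def2-SVP in the gas phase.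

Where does the step lead, once the former H5 stands on C8?

The step has a reaction energy of 0.6 kcal/mol between the minima at the two ends of the path, in electronic energy at ωB97M-V/def2-TZVP//B3LYP-D3(BJ)/def2-SVP in the gas phase.

The step shows a reaction energy of 2.4 kcal/mol between the minima at the two ends of the path, in electronic energy at B3LYP-D3(BJ)/def2-SVP in the gas phase.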